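Student: What barrier does the step `C[C:1](N/[CH:7]=[CH:3]/N)=[O:9]>>C[C@:1]12N[C@H:7]1[C@H:3](N)[O:9]2` have in each of two calculations on one set of geometries, and what do I allow for on a next step of its class?

Tutor: Sorted by what happens to the bonds, this step stands with steps that start from one molecule, from a public data set, recomputed alike, in which likewise a carbon-carbon bond forms, a carbon-oxygen bond forms, a carbon-carbon double bond becomes a single bond and a carbon-oxygen double bond becomes a single bond. The class takes in which changing bonds share an atom and leaves out all else in a structure; in size the members go up to 9 non-hydrogen atoms. C1-C7 forms and C3-O9 forms. C7-C3 drops to a single bond, and C1-O9 drops to a single bond. The reactant is one open-chain amide. C1 is its carbonyl carbon, double-bonded to O9 and bearing a methyl group and the amide nitrogen. That nitrogen carries one hydrogen and links C1 to C7, one end of the carbon-carbon double bond. C7 has one hydrogen besides. C3, the other end, bears one hydrogen and a terminal amino group. The product has two rings, both new, and C1-C7 is the new bond they share: a three-membered ring of C1, C7 and the former amide nitrogen, and a four-membered ring of C1, C7, C3 and O9. C1 now has four single bonds, to the methyl group, the ring nitrogen, C7 and O9. C7 bears the ring nitrogen, C1, C3 and a hydrogen. C3 bears O9, C7, the amino group and a hydrogen.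

Both barriers are electronic energies in the gas phase, counted from the minimum at the reactant end of the path, on geometries from B3LYP-D3(BJ)/def2-SVP. This step's barrier reads 74.4 kcal/mol at B3LYP/def2-SVP and 73.6 kcal/mol at B3LYP-D3(BJ)/def2-SVP, a move by -0.8 kcal/mol. In its class, 118 steps computed alike, the same change comes to -0.4 kcal/mol in the median and to between -0.9 kcal/mol and +0.4 kcal/mol in eight of ten: this step lies inside that span. The class's median move is small, -0.4 kcal/mol, so it is the allowance that counts; take the barrier at B3LYP/def2-SVP of a next step computed alike and add the median of its class; the barrier at B3LYP-D3(BJ)/def2-SVP should lie within 0.8 kcal/mol of that: in the class itself that held for eight of ten or more of the steps. On this step itself the barrier at B3LYP/def2-SVP lies 0.8 kcal/mol from the one at B3LYP-D3(BJ)/def2-SVP; the median added brings it to 74.0 kcal/mol, 0.4 kcal/mol away: within the allowance. This step is itself among the 118 steps counted.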